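`C[C:8]1=[C:1](c2cccc(C#N)c2)[CH2:4]S[CH2:7]1>>C[c:8]1[c:1](-c2cccc(C#N)c2)[cH:4]s[cH:7]1.[H][H]`

`C[C:8]1=[C:1](C2CCCC2)[CH2:4]S[CH2:7]1>>C[c:8]1[c:1](C2CCCC2)[cH:4]s[cH:7]1.[H][H]`

The two reactions shown share their class: either one, taken from left to right as drawn, is a loss of dihydrogen from a five-membered ring (a 1,4-elimination across the ring).

Both reactions start from the same five-membered ring, in which sulfur links the two methylene carbons C7 and C4, C1 and C8 are joined by a double bond, and C8 carries a methyl group. On the left-hand side, this ring compound stands alone: the 3-cyanophenyl member has a 3-cyanophenyl group on C1, and the cyclopentyl member has a cyclopentyl group there. On the right-hand side of each stand two molecules, dihydrogen and a ring with the same five atoms, in which C7 and C4 each carry one hydrogen. The H4-H7 bond forms; H4-C4 and C7-H7 break. Within the ring, C4-C1 and C8-C7 rise to double bonds, and C1-C8 drops to a single bond. The group on C1 is the one change from member to member. On both sides it stands on an atom whose two ring bonds change, next to C4, the carbon that loses H4. C7, which loses H7, lies two bonds from C1 by way of C8. The cyano group of the 3-cyanophenyl member lies further off, on the phenyl ring.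

Which member has the lower, that is the more negative, reaction energy is said only for differences above 1.0 kcal/mol; for both members the reaction energy is taken between the separate, relaxed molecules of the two sides, right-hand side less left-hand side; the four numbers rest on the structures optimised at B3LYP-D3(BJ)/def2-SVP; the four reaction energies are electronic energies, computed for the gas phase.

At B3LYP/def2-SVP the reaction energy of the 3-cyanophenyl member is 14.4 kcal/mol and that of the cyclopentyl member 15.6 kcal/mol; the 3-cyanophenyl member's reaction energy is the lower of the two, by 1.2 kcal/mol.

At B3LYP-D3(BJ)/def2-SVP, 16.0 kcal/mol is computed as the reaction energy of the 3-cyanophenyl member, 15.9 kcal/mol as that of the cyclopentyl member: a difference of 0.1 kcal/mol, too close to call.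

The difference, the cyclopentyl member's reaction energy less the 3-cyanophenyl member's, is what a formal exchange would cost or give: the cyclopentyl member's reaction forwards together with the 3-cyanophenyl member's backwards.

The shifts from B3LYP/def2-SVP to B3LYP-D3(BJ)/def2-SVP are +1.6 kcal/mol (the 3-cyanophenyl member) and +0.3 kcal/mol (the cyclopentyl member); that takes the difference from +1.2 kcal/mol to -0.1 kcal/mol: a change of 1.3 kcal/mol.

In this class, where 247 pairs of 215 reactions are counted, one reaction energy shifts by 1.6 kcal/mol and a pair's difference by 0.1 kcal/mol (median sizes); in eight pairs out of ten the difference changes by 0.2 kcal/mol at most; 101 pairs can be ranked at B3LYP/def2-SVP, and at B3LYP-D3(BJ)/def2-SVP the ranking is unchanged in 92, reversed in none and lost, as too close, in 9; the pairs counted for the class include this pair.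

If a further pair from the class is to be judged, estimate the difference at B3LYP-D3(BJ)/def2-SVP by the one at B3LYP/def2-SVP; eight times out of ten the two lie within 0.2 kcal/mol; of the 101 ranked pairs the ranking survives in 92; for a single reaction energy the median shift is 1.6 kcal/mol: at least twice a difference's 0.1 kcal/mol; what is measured is the change of level, not the error of either level.

Carried over unchanged, this pair's difference would be off by 1.3 kcal/mol, outside the 0.2 kcal/mol allowed; the 3-cyanophenyl member lies lower at B3LYP/def2-SVP, while at B3LYP-D3(BJ)/def2-SVP no lower member can be named.

How often such an estimate holds was counted on some computed cases of the class; for further cases it may hold less often.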